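`c12C(CCC(C)(C)c2[cH:1][c:5]([c:8](c1)[CH3:6])-[c:4]1[cH:7]c(-c2ccc(cc2)C(=O)O)cc[c:2]1[CH3:10])(C)C`

This molecule holds three benzene rings and one saturated six-membered ring. The saturated ring is fused to the first benzene ring, and each of its two carbons attached to that ring carries a pair of methyl groups. The first benzene ring, which contains C1, C5 and C8, is joined through the single bond C4-C5 to the second benzene ring, which contains C2, C4 and C7. The ring carbon next to C7 bears the third benzene ring, and that ring carries a carboxylic acid group at the position opposite its link.

`c12C(CCC(C)(C)c2[cH:1][c:5]([c:8](c1)[CH3:6])-[c:4]1[cH:7]c(-c2ccc(cc2)C(=O)O)cc[c:2]1[CH3:10])(C)C`

The moving part is the bond C4-C5, and each ring turns about it. The motion is a rotation about the bond linking two aromatic rings, through the plane. Next to the axis, C8 bears a methyl group, C1 bears a hydrogen, C2 bears a methyl group and C7 bears a hydrogen. Behind both geometries and energies stands OrbMol v2 (a neural network potential). At the top C2 faces C1 and C7 faces C8. A second flat form, C2 beside C8, was left out.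

The forecaster began from the drawing, where each ring carried one methyl group and one hydrogen beside the axis. It reasoned that the rings started far out of one plane, as conjugation across the bond was weak against the repulsion of the methyl groups, which lay on opposite faces of the near-upright arrangement. It took the named passage as the kinder route, with methyl passing hydrogen twice instead of methyl passing methyl, and it charged each contact about what a lone passage costs in a biaryl with a single ortho methyl group. It then allowed some relief from splayed exocyclic bonds, bent rings, a stretched central bond and regained conjugation. It judged that the hydrogen on C1, flanked by the fused saturated ring, could not bend away freely, and that the hydrogen on C7, beside the carboxyphenyl group, was held in the same way, though less firmly. These effects added only a little to the barrier, and the distant acid group counted for little. From these reasons it settled on its figure.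

The answer takes the energies first and the geometry after. Barriers start from the starting minimum, as gas-phase electronic energy, unless said otherwise. The passage carries a barrier of 17.0 kcal/mol in electronic energy and a barrier of 20.0 kcal/mol in free energy at 298 K, low modes treated after Grimme. The path began from one initial conformer. On the barrier in electronic energy the forecaster named 14.0 kcal/mol, which is 3.0 kcal/mol too low. The end minus the start comes to 0.0 kcal/mol in electronic energy, and the two count as level. In free energy at 298 K, end minus start is -0.1 kcal/mol. The potential approximates ωB97M-V in def2-TZVPD.

The geometry follows the path from the outset through the top to the finish. The twist about C4-C5 reads 1° at the top, against about 85° at the outset and about 90° at the finish. The guess for the twist at the start, 72°, lay about 13° too narrow. The torsion C2-C4-C5-C8 is 179° at the top. The contacts come next, one for each edge of the passage. Where C2 passes C1, H10···H1 closes to 1.89 Å at the top. On the edge where C7 faces C8, the closest contact at the top is H7···H6 at 1.88 Å. The bond itself and an angle beside it end the account. At the top C4-C5 reads 1.52 Å; it is 1.49 Å at the outset and 1.49 Å at the finish. At the outset the angle C7-C4-C5 is 120°, at the top 119°, at the finish 120°.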